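`C/[CH:8]=[CH:5]/[CH:7]=[CH2:3].C[C:2]([N+](=O)[O-])=[CH2:9]`

Six atoms make up the ring of reacting atoms at the saddle point: C3, C7, C5 and C8 of the diene `[CH2:3]=[CH:7]/[CH:5]=[CH:8]/C`, and C9 and C2 of its partner `[CH2:9]=[C:2](C)[N+](=O)[O-]`. C2 carries a methyl group and the nitro group; C9 is a plain methylene end. C8 carries the methyl group of the diene, and C3 is its methylene end.

Which bonds must change to reach `C[C@@H:8]1[CH:5]=[CH:7][CH2:3][CH2:9][C@@:2]1(C)[N+](=O)[O-]`? C3-C9 forms and C8-C2 forms, and this closes a ring of six carbons. C3-C7 drops to a single bond, and so do C5-C8 and C9-C2. C7-C5 rises to a double bond. The labelled equation is `C/[CH:8]=[CH:5]/[CH:7]=[CH2:3].C[C:2]([N+](=O)[O-])=[CH2:9]>>C[C@@H:8]1[CH:5]=[CH:7][CH2:3][CH2:9][C@@:2]1(C)[N+](=O)[O-]`, and the approach treated here is the exo one.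

Where do the geometries come from? The saddle point and the minima on both sides were optimised at B3LYP-D3(BJ)/def2-SVP in the gas phase; every other level is a single point on those structures. Before any energy appears, the convention: what follows is electronic energy at B3LYP-D3(BJ)/def2-SVP in the gas phase wherever nothing else is named, with each barrier counted from the separated molecules.

What is open? How high is the barrier at the geometry's own level, and what does each of the other levels make of the same step?

What does the dispersion term contribute? For this saddle point, at B3LYP-D3(BJ)/def2-SVP, in electronic energy, the D3(BJ) dispersion term lowers the barrier, counted from the separated molecules, by 10.8 kcal/mol.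

What does the step to the next level do? Here, set against B3LYP-D3(BJ)/def2-SVP, ωB97X-D/6-311+G(d,p)//B3LYP-D3(BJ)/def2-SVP raises the barrier, counted from the separated molecules, by 6.2 kcal/mol, both in electronic energy in the gas phase.

And the remaining level? In that case, set against B3LYP-D3(BJ)/def2-SVP, ωB97M-V/def2-TZVP//B3LYP-D3(BJ)/def2-SVP raises the barrier, counted from the separated molecules, by 8.5 kcal/mol, both in electronic energy in the gas phase.

Now the barriers themselves. At the geometry's own level the calculation finds a barrier in electronic energy above the separated molecules at B3LYP-D3(BJ)/def2-SVP in the gas phase that comes to 6.9 kcal/mol. With the dispersion term left out, the result is a barrier in electronic energy above the separated molecules at B3LYP/def2-SVP//B3LYP-D3(BJ)/def2-SVP in the gas phase that comes to 17.7 kcal/mol. The next single point yields a barrier in electronic energy above the separated molecules at ωB97X-D/6-311+G(d,p)//B3LYP-D3(BJ)/def2-SVP in the gas phase that comes to 13.1 kcal/mol. The remaining single point has a barrier in electronic energy above the separated molecules at ωB97M-V/def2-TZVP//B3LYP-D3(BJ)/def2-SVP in the gas phase that comes to 15.3 kcal/mol.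

What does ring closure return in energy? The optimised structures give a -45.5 kcal/mol reaction energy in electronic energy between the separate, relaxed molecules of the two sides at B3LYP-D3(BJ)/def2-SVP in the gas phase. Leaving out the dispersion term leads to a -35.0 kcal/mol reaction energy in electronic energy between the separate, relaxed molecules of the two sides at B3LYP/def2-SVP//B3LYP-D3(BJ)/def2-SVP in the gas phase. Then comes a -49.0 kcal/mol reaction energy in electronic energy between the separate, relaxed molecules of the two sides at ωB97X-D/6-311+G(d,p)//B3LYP-D3(BJ)/def2-SVP in the gas phase. The series closes with a -47.5 kcal/mol reaction energy in electronic energy between the separate, relaxed molecules of the two sides at ωB97M-V/def2-TZVP//B3LYP-D3(BJ)/def2-SVP in the gas phase.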